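`C1[C@H]2N[C@H:4]2[CH2:2][O:7]1`

Which bonds have to be made and broken, among C4-H2, C2-H2 and C2-C4, in this step: `C1[C@H]2N[C@H:4]2[CH2:2][O:7]1>>C([C@H]1N[CH2:4]1)[O+:7]=[CH-:2]`? By its class are meant the steps of two public data sets, computed anew, that share its pattern of bonds formed, broken and changed in order between the same elements.

Start with the reactant, `[CH2:2]1[O:7]C[C@H]2N[C@@H:4]12`. What is it? You are looking at two fused rings: a five-membered ring that holds the oxygen O7, and a three-membered ring that holds a nitrogen. Walk round the five-membered ring and you meet O7, the methylene carbon C2, the ring-fusion carbon C4, a second ring-fusion carbon, a second methylene carbon, and O7 again. The three-membered ring is closed by the nitrogen, which bears one hydrogen and is bonded to both ring-fusion carbons. No substituent sits anywhere on this skeleton.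

What does each reacting atom bear? C2 carries two hydrogens, H2 and one other, and is bonded to O7 and C4. C4 carries one hydrogen and is bonded to C2, the nitrogen and the second ring-fusion carbon. O7 has two single bonds, to C2 and to the second methylene carbon.

So what changes? C2-H2 breaks and C2-C4 breaks, while C4-H2 forms: H2 passes from C2 to C4. C2-O7 rises to a double bond. At the saddle point, three of the four named atoms, C2, C4 and H2, form a ring, and C2-O7 lies outside it.

And what is new in the product, `[CH-:2]=[O+:7]C[C@@H]1[CH2:4]N1`? The five-membered ring is open, and C4 is a methylene member of the three-membered ring. C2 is a terminal carbon with one hydrogen and a formal negative charge, and O7 bears a formal positive charge.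

Geometries from B3LYP-D3(BJ)/def2-SVP; on them electronic energies in the gas phase, barriers from the minimum at the reactant end of the path. This step's barrier reads 84.7 kcal/mol at B3LYP/def2-SVP and 84.3 kcal/mol at B3LYP-D3(BJ)/def2-SVP, a move by -0.4 kcal/mol. In its class, 223 steps computed alike, the same change comes to -0.3 kcal/mol in the median and to between -0.6 kcal/mol and +0.2 kcal/mol in eight of ten: this step lies inside that span. A small median move, -0.3 kcal/mol: what counts on a next step of this class computed alike is the allowance, 0.5 kcal/mol around the barrier at B3LYP/def2-SVP with the median added: it held in eight of ten or more of these steps. This step's own sum, 84.4 kcal/mol, misses its barrier at B3LYP-D3(BJ)/def2-SVP by 0.1 kcal/mol: within the allowance; with nothing added the two barriers lie 0.4 kcal/mol apart; this step is one of the 223 steps counted.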